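In `CC[C:2]1=[CH:5][CH:9]=[CH:4][C@:1]1(C)[C:6](=O)OC>>CC[C@@:2]1([C:6](=O)OC)[CH:5]=[CH:9][CH:4]=[C:1]1C`, one bond has to be made, C6-C2, and one has to be broken, C6-C1.

As drawn, from left to right, this step is a [1,5]-sigmatropic shift of an acyl group around a cyclopentadiene ring.

What does the reactant hold? `CC[C:2]1=[CH:5][CH:9]=[CH:4][C@:1]1(C)[C:6](=O)OC` is built on a five-membered carbon ring, and going round it one meets C1, C2, C5, C9 and C4, with C4 closing back onto C1. C1 is the one saturated ring atom. It bears a methyl group and the ester carbon C6, which carries a carbonyl oxygen and a methoxy group. C2 bears an ethyl group and stands in the double bond C2-C5. The second double bond is C9-C4, and the single bond C5-C9 joins the two. C5, C9 and C4 each bear one hydrogen.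

Where does the ester group go? C1 and C2 are ring neighbours, so C6 changes partner between two adjacent atoms. The carbonyl oxygen and the methoxy group stay on C6, the methyl group stays on C1, and the ethyl group stays on C2.

What becomes of the ring's double bonds? C1-C4 rises to a double bond, and C5-C9 rises to a double bond. C2-C5 drops to a single bond, and C9-C4 drops to a single bond.

What is new in `CC[C@@:2]1([C:6](=O)OC)[CH:5]=[CH:9][CH:4]=[C:1]1C`? C2 is now the saturated ring atom, bearing the ethyl group and the ester group, and C1 bears the methyl group on a ring double bond. As drawn, C2 here is a stereocentre with four different groups, as C1 is in the reactant.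

Barriers from the reactant at its lowest located minimum, in electronic energy, in the gas phase, on geometries optimised at B3LYP-D3(BJ)/def2-SVP. This step's barrier is 32.6 kcal/mol at M06-2X/def2-TZVP and 33.8 kcal/mol at ωB97M-V/def2-TZVP: it moves by +1.2 kcal/mol. For that change the class's median is +1.6 kcal/mol over 136 steps computed alike; eight of ten lie between +1.2 kcal/mol and +1.9 kcal/mol; this step lies at the lower edge of that span. What to allow for on a next step of this class computed alike: 0.4 kcal/mol around the barrier at M06-2X/def2-TZVP with the class's median added, as in eight of ten or more of these steps. On this step itself 32.6 kcal/mol with the median added gives 34.2 kcal/mol, 0.4 kcal/mol from the 33.8 kcal/mol at ωB97M-V/def2-TZVP: within that allowance; taken as it is, the barrier at M06-2X/def2-TZVP misses that at ωB97M-V/def2-TZVP by 1.2 kcal/mol; this step is itself among the 136 steps counted.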